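`Cl[B:3](Cl)[CH2:8]/[CH:1]=[CH:9]/C1CCC1`

Both members carry a dichloroboryl group on the methylene carbon C8 of an allyl frame, and both have a substituent on the opposite alkene carbon, C9. The cyclobutyl member is drawn as `Cl[B:3](Cl)[CH2:8]/[CH:1]=[CH:9]/C1CCC1>>Cl[B:3](Cl)[C@@H:9](C1CCC1)[CH:1]=[CH2:8]`, and the cyanomethyl member as `N#CC/[CH:9]=[CH:1]/[CH2:8][B:3](Cl)Cl>>N#CC[C@H:9]([CH:1]=[CH2:8])[B:3](Cl)Cl`. In each, the boron moves from one end of the allyl frame to the other: B3-C9 forms, B3-C8 breaks, C8-C1 rises to a double bond and C1-C9 drops to a single bond. The one change is the group on C9, an atom that gains a bond to boron. There the cyclobutyl ring is attached directly through a ring carbon, whereas the cyanomethyl group places a methylene between C9 and the cyano group.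

From the structures the forecaster expected C9 to take on some carbanionic character as the boron approached it. The forecaster reasoned that a cyano group one carbon from C9 would stabilize that charge inductively. A weakly releasing alkyl group such as cyclobutyl should raise the energy of that charge, and its size should hinder the approach of the boron and its two chlorines. The forecaster concluded that the cyanomethyl member would have the lower barrier, and it judged how wide the gap between the two would be.

Here the level is ωB97M-V/def2-TZVP//B3LYP-D3(BJ)/def2-SVP in the gas phase, energies are told in electronic energy and a barrier is measured from the reactant at its lowest located minimum, save where something else is named. The blind forecast that the cyanomethyl member would have the lower barrier does not hold: the barrier in electronic energy above the reactant at its lowest located minimum at ωB97M-V/def2-TZVP//B3LYP-D3(BJ)/def2-SVP in the gas phase for the cyclobutyl member, 20.9 kcal/mol, is lower than that for the cyanomethyl member, 22.5 kcal/mol. On the size of the gap, the blind forecast of 2.5 kcal/mol for the gap by which the cyanomethyl member would lie below the other, both barriers taken in electronic energy above the reactant at its lowest located minimum at ωB97M-V/def2-TZVP//B3LYP-D3(BJ)/def2-SVP in the gas phase, came out 4.1 kcal/mol too large. In the calculation, the barrier in electronic energy above the reactant at its lowest located minimum at ωB97M-V/def2-TZVP//B3LYP-D3(BJ)/def2-SVP in the gas phase of the cyclobutyl member lies 1.6 kcal/mol below that of the cyanomethyl member.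

The change stands on C9. The bond to ask about then is B3-C9, the one that forms there. By bond order is meant the Wiberg bond order in the IAO basis, at B3LYP-D3(BJ)/def2-SVP. The two members are about the same in the mean share of their change in bond order that the two forming and breaking bonds have made, the share of its change in bond order that B3-C9 has made and the synchronicity, all at the transition state. Turning to B3-C8, the bond that breaks at the other end of the allyl frame, the share of its change in bond order that B3-C8 has made at the transition state of the cyclobutyl member, 46%, is larger than that at the transition state of the cyanomethyl member, 40%. Within the individual members, at the transition state of the cyclobutyl member, B3-C8 is less advanced than B3-C9, and B3-C9 is further along than B3-C8 at the transition state of the cyanomethyl member. As for the place of the saddle point on the path, the transition state is central in both members.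

The products are drawn as `[CH2:8]=[CH:1][C@@H:9]([B:3](Cl)Cl)C1CCC1` and `[CH2:8]=[CH:1][C@@H:9](CC#N)[B:3](Cl)Cl`, each with boron on C9 and a terminal double bond C1-C8. For the end of the step, the reaction energy in electronic energy between the reactant and the product, each at its lowest located minimum at ωB97M-V/def2-TZVP//B3LYP-D3(BJ)/def2-SVP in the gas phase for the cyanomethyl member, 2.2 kcal/mol, and that for the cyclobutyl member, 1.8 kcal/mol, are about the same. Finally, the barrier in electronic energy above the reactant at its lowest located minimum at B3LYP-D3(BJ)/def2-SVP in the gas phase for the cyanomethyl member, 24.7 kcal/mol, and that for the cyclobutyl member, 23.8 kcal/mol, are about the same.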